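`C/[C:4](=[C:8](\N)[C:5](=O)O)[N:6](N)N`

Question: which bonds change as this substituted alkene splits into two molecules, and how is the barrier of the step corrected?

On C4 of the reactant sit a methyl group and N6, which itself bears two amino groups; on C8 sit an amino group and the carboxyl carbon C5, and a double bond joins C4 to C8: `C/[C:4](=[C:8](\N)[C:5](=O)O)[N:6](N)N>>C[C:4]#[C:8]N.N[N:6](N)[C:5](=O)O`.

The steps classed with this one are steps that start from one molecule, taken from a public data set and computed anew; they share one pattern of bonds with it: a carbon-nitrogen bond forms, a carbon-carbon bond breaks, a carbon-nitrogen bond breaks and a carbon-carbon double bond becomes a triple bond. Of a structure only the changing bonds, and which of them have an atom in common, decide on membership; 10 non-hydrogen atoms is the largest member's size.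

The reactant is one open-chain molecule. C5 carries a doubly bonded oxygen and a hydroxyl group. As drawn, the methyl group on C4 and the amino group on C8 stand on the same side of the double bond, and N6 and C5 share the other side. Each of these two reacting atoms is attached to the alkene by one bond: N6 by N6-C4 and C5 by C5-C8. In this step C5-C8 breaks, N6-C4 breaks, N6-C5 forms, and C8-C4 rises to a triple bond. At the saddle point the reacting atoms C4, C8, C5 and N6 form a ring of four atoms.

The step yields two molecules. In one, the new triple bond links C4, which now bears the methyl group as its single substituent, to C8, which now bears the amino group as its single substituent. In the other, the new N6-C5 bond gives N6 the carboxyl carbon beside its two amino groups.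

B3LYP-D3(BJ)/def2-SVP, gas phase, for energies, geometries and harmonic frequencies alike; in this class one molecule passes through the saddle point, and both barriers count from the minimum at the reactant end of the path. At absolute zero the vibrations still hold energy, the zero-point energy; its change up to the saddle point corrects the electronic barrier. In electronic energy the barrier is 76.5 kcal/mol, with zero-point energy 73.5 kcal/mol: this step's correction comes to -3.0 kcal/mol. Counted over 50 of the class's steps, the correction has a median of -2.8 kcal/mol; the middle four fifths reach from -3.8 kcal/mol to -2.2 kcal/mol; the step told here lies inside that range. To estimate a further step of this class, take 2.8 kcal/mol off its electronic barrier and expect to be within 1.0 kcal/mol, as for at least four in five counted steps. The rule's answer for this step is 73.7 kcal/mol, the calculated barrier 73.5 kcal/mol; they part by 0.2 kcal/mol: inside the margin.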